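The step as drawn is `CC(=O)OC[C:7](=[CH2:3])[CH2:8][S@@:1](C)=[O:9]>>CC(=O)OC[C:7]([CH2:3][O:9][S:1]C)=[CH2:8]`. As drawn, from left to right, this step is a [2,3]-sigmatropic rearrangement of an allylic sulfoxide or selenoxide (the Mislow-Evans type).

In the reactant, S1 is the sulfoxide sulfur: it carries a methyl group, the oxygen O9 and the methylene carbon C8, and it is drawn with a defined configuration. C8 is joined to C7, the middle carbon of the allyl unit, and C7 is doubly bonded to the terminal methylene carbon C3. The third substituent on C7 is a methylene group whose oxygen belongs to an acetate ester, which places the ester on neither end of the allyl unit.

C8-S1 breaks and C3-O9 forms. In the same step, S1-O9 drops to a single bond, C3-C7 drops to a single bond and C7-C8 rises to a double bond. At the saddle point, the reacting atoms S1, C8, C7, C3 and O9 form a ring of five atoms. What is new in the product is a carbon-oxygen-sulfur link: C3 now bears O9, O9 bears S1 with its methyl group, and C8 is the terminal methylene of the new double bond.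

B3LYP-D3(BJ)/def2-SVP, gas phase, for energies, geometries and harmonic frequencies alike; in this class one molecule passes through the saddle point, and both barriers count from the reactant at its lowest located minimum. No vibration is ever at rest; what all of them keep at absolute zero is the zero-point energy, and its change enters the barrier. In electronic energy the barrier is 16.1 kcal/mol, with zero-point energy 14.9 kcal/mol: this step's correction comes to -1.2 kcal/mol. 115 steps of the class are counted: their median correction is -0.7 kcal/mol, and four of five run from -1.0 kcal/mol to -0.5 kcal/mol; this step's correction lies under that range. Taking 0.7 kcal/mol off the electronic barrier of each of these steps gave the one with zero-point energy to within 0.3 kcal/mol in at least four cases in five: the margin to keep. On this step the rule predicts 15.4 kcal/mol, the calculation finds 14.9 kcal/mol, 0.5 kcal/mol away, outside the margin. B3LYP-D3(BJ)/def2-SVP puts this step's electronic barrier too low: on the same geometries ωB97M-V/def2-TZVP gives 29.2 kcal/mol.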